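`C[N:8]1C[C@@H:1]1C`

Question: how high is the barrier for moving the ring hydrogen H1 from C1 to N8 in `C[C@H:1]1C[N:8]1C`, and how does that number differ from one level of theory to another?

Answer. Two bonds change in this step: C1-H1 breaks and N8-H1 forms. The labelled reaction is `C[N:8]1C[C@@H:1]1C>>C[NH+:8]1C[C-:1]1C`. In the reactant `C[N:8]1C[C@@H:1]1C`, C1 and N8 are neighbours in a three-membered ring whose third member is a methylene group. C1 carries a methyl group and H1, and N8 carries a methyl group of its own. The hydrogen therefore passes between two atoms that are directly bonded to each other. In the product `C[NH+:8]1C[C-:1]1C` the ring is still drawn closed, N8 now carries the former H1 and a formal positive charge, and C1 is drawn with a formal negative charge. Both charges stand on adjacent ring atoms of one neutral molecule.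

The saddle point and the minima on both sides of it were optimised at B3LYP-D3(BJ)/def2-SVP in the gas phase; every other level named below is a single point on those structures. Three things are open. How high does the saddle point lie above the reactant minimum? What does each of the other levels make of the same climb? What does the dispersion term contribute to it?

A convention comes before any number: energies are given in electronic energy at B3LYP-D3(BJ)/def2-SVP in the gas phase, unless something else is named, and a barrier is counted from the minimum at the reactant end of the path.

As for the climb itself, keeping the structures of the saddle point and of the minima on both sides as B3LYP-D3(BJ)/def2-SVP gave them, the barrier in electronic energy above the minimum at the reactant end of the path in the gas phase is 77.4 kcal/mol at B3LYP-D3(BJ)/def2-SVP, 77.7 kcal/mol at B3LYP/def2-SVP, 78.3 kcal/mol at M06-2X/def2-TZVP and 75.5 kcal/mol at ωB97M-V/def2-TZVP.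

The reaction energy is a separate matter. What does the charge-separated product cost against the reactant? At the geometry's own level the calculation finds a reaction energy of 51.5 kcal/mol in electronic energy between the minima at the two ends of the path at B3LYP-D3(BJ)/def2-SVP in the gas phase. Leaving out the dispersion term yields a reaction energy of 52.0 kcal/mol in electronic energy between the minima at the two ends of the path at B3LYP/def2-SVP//B3LYP-D3(BJ)/def2-SVP in the gas phase. The next single point returns a reaction energy of 50.9 kcal/mol in electronic energy between the minima at the two ends of the path at M06-2X/def2-TZVP//B3LYP-D3(BJ)/def2-SVP in the gas phase. The remaining one has a reaction energy of 50.3 kcal/mol in electronic energy between the minima at the two ends of the path at ωB97M-V/def2-TZVP//B3LYP-D3(BJ)/def2-SVP in the gas phase.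

Now the shifts of the barrier against the geometry's own level, in the same order of levels. For the dispersion term, at B3LYP-D3(BJ)/def2-SVP, in electronic energy, the D3(BJ) dispersion term moves the barrier, counted from the minimum at the reactant end of the path, by 0.3 kcal/mol, which counts as about the same. Then, set against B3LYP-D3(BJ)/def2-SVP, M06-2X/def2-TZVP//B3LYP-D3(BJ)/def2-SVP moves the barrier, counted from the minimum at the reactant end of the path, by 0.9 kcal/mol, which counts as about the same, both in electronic energy in the gas phase. Finally, set against B3LYP-D3(BJ)/def2-SVP, ωB97M-V/def2-TZVP//B3LYP-D3(BJ)/def2-SVP lowers the barrier, counted from the minimum at the reactant end of the path, by 1.9 kcal/mol, both in electronic energy in the gas phase.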